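`CC/[CH:5]=[N+:9](/C)[O-:6].O=C(C(F)(F)F)[CH:8]=[CH2:4]>>CC[C@@H:5]1[N:9](C)[O:6][C@H:8](C(=O)C(F)(F)F)[CH2:4]1`

`CC/[CH:5]=[N+:9](/C)[O-:6].C[Se][CH:8]=[CH2:4]>>CC[C@@H:5]1[N:9](C)[O:6][C@H:8]([Se]C)[CH2:4]1`

The pair shown is made of two reactions of a single class: each time, from left to right as drawn, a 1,3-dipolar cycloaddition of a nitrone to an alkene.

Same in both: the nitrone on the left, with an ethyl group on C5 and a methyl group and O6 on N9. Its partner on the left is an alkene whose methylene end C4 is double-bonded to C8. In the trifluoroacetyl member, C8 carries the trifluoroacetyl group, attached through that group's carbonyl carbon. In the methylseleno member, C8 carries the methylseleno group, attached through selenium.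

On the right of each reaction stands one molecule, with a five-membered ring of C5, N9, O6, C8 and C4. Two bonds form, the same two in both members: C5-C4 and O6-C8. C5-N9 drops to a single bond, and C4-C8 drops to a single bond. The positive formal charge on N9 and the negative one on O6 of the left-hand side are gone on the right.

The one thing changed from member to member is the group on C8, an atom whose bonds change. On the left it sits on the alkene carbon C8; on the right it sits on the ring carbon C8, between O6 and C4. The trifluoromethyl part of the trifluoroacetyl group and the methyl of the methylseleno group stand further off.

Lower means more negative or less positive, and a lower member is named only where the two differ by more than 1.0 kcal/mol; structures are not part of the comparison: reactants and products are the gas-phase ones in both media; either member's reaction energy is a difference between the separate, relaxed molecules of the two sides: right-hand side less left-hand side; only the medium changes; the reaction energies stay electronic and at B3LYP-D3(BJ)/def2-SVP. In the gas phase the trifluoroacetyl member shows a reaction energy of -27.0 kcal/mol, the methylseleno member one of -30.3 kcal/mol, so that the methylseleno member lies 3.3 kcal/mol lower. For the reaction energy in a conductor-like polarizable continuum model of acetonitrile the calculation returns -23.3 kcal/mol for the trifluoroacetyl member and -26.3 kcal/mol for the methylseleno member; the two differ by 3.0 kcal/mol, with the methylseleno member the lower. Run the methylseleno member's reaction forwards and the trifluoroacetyl member's backwards, on paper: the energy of that exchange is the methylseleno member's reaction energy less the trifluoroacetyl member's. The shifts from the gas phase to the conductor-like model of acetonitrile are +3.7 kcal/mol (the trifluoroacetyl member) and +4.0 kcal/mol (the methylseleno member); the difference was -3.3 kcal/mol and becomes -3.0 kcal/mol: a change of 0.3 kcal/mol. In this class, where 542 pairs of 654 reactions are counted, one reaction energy shifts by 4.0 kcal/mol and a pair's difference by 0.7 kcal/mol (median sizes); in eight pairs out of ten the difference changes by 1.4 kcal/mol at most; a lower member can be named in the gas phase in 389 pairs: in the conductor-like model of acetonitrile the same member is lower in 333, the other in none, and the call is too close in 56; this pair was itself counted for the class. On a further pair from this class, the difference in the gas phase is kept as the estimate in the conductor-like model of acetonitrile, with 1.4 kcal/mol either way covering eight cases out of ten; of the 389 ranked pairs the ranking survives in 333; one reaction energy alone shifts by 4.0 kcal/mol in the median, at least double the 0.7 kcal/mol of a difference; what is measured is the change of medium, not the error of the continuum model. This pair's own difference changes by 0.3 kcal/mol between the two settings, within the rule's 1.4 kcal/mol; in the gas phase as in the conductor-like model of acetonitrile, the lower reaction energy belongs to the methylseleno member.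

How often such an estimate holds was counted on some computed cases of the class; for further cases it may hold less often.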